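Which bonds have to be made and which broken, by atom label, in `C[c:7]1[n:5][cH:1][cH:4][n:3][n:8]1.CC[C:11](C)=[CH2:6]>>CC[C@@:11]1(C)[C@H:4]2[CH:1]=[N:5][C@:7](C)([N:8]=[N:3]2)[CH2:6]1`?

As drawn, from left to right, this step is a Diels-Alder reaction of an azine with an alkene.

Two bonds form: C7-C6 and C4-C11. Between the two sides of the drawing, none breaks. C6-C11 drops to a single bond.

What are the two molecules on the left? The azine is a six-membered ring of three carbons and three nitrogens, running C7, N5, C1, C4, N3, N8 and back to C7. The alkene has a methylene end, C6, double-bonded to C11.

What sits at the reacting atoms? C7 carries a methyl group and C4 a hydrogen. C6 carries two hydrogens, and C11 carries a methyl group and an ethyl group.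

What is the molecule on the right? It is a bicycle with C4 and C7 as its bridgeheads, linked by three bridges of two atoms each: N3 and N8, C1 and N5, C11 and C6. C7 is bonded to its methyl group, N5, N8 and C6; C4 is bonded to its hydrogen, C1, N3 and C11.

What becomes of the bonds of the azine ring? N8-N3 and N5-C1 rise to double bonds. C7-N8, N3-C4, C7-N5 and C1-C4 drop to single bonds.

Reaction energies are differences between the separate, relaxed molecules of the two sides; the two levels differ in how the energy is computed, not in the structures: the geometries are those of B3LYP-D3(BJ)/def2-SVP; the comparison is of electronic energies in the gas phase.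

For this step the calculation gives a reaction energy of -12.2 kcal/mol at B3LYP-D3(BJ)/def2-SVP and of -16.7 kcal/mol at ωB97M-V/def2-TZVP; that is a shift of -4.5 kcal/mol.

Among the 586 steps counted for this class, shifts run from -5.1 kcal/mol to -2.7 kcal/mol in eight cases of ten, with a median of -3.8 kcal/mol; this step, one of those counted, lies inside that span.

For a further step of this class, the reaction energy at ωB97M-V/def2-TZVP is estimated as the one at B3LYP-D3(BJ)/def2-SVP less 3.8 kcal/mol, with a margin of 1.3 kcal/mol, as far as that span reaches from the median; such a margin covers the move from one level to the other and says nothing of the error left at the second.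

Worked on this step, -12.2 kcal/mol less 3.8 kcal/mol makes -16.0 kcal/mol; the calculation at ωB97M-V/def2-TZVP has -16.7 kcal/mol; the two values lie 0.7 kcal/mol apart, inside the margin.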